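The chloro member, then the cyclopropyl member: `C/[N+:2]([CH2-:4])=[CH:7]/C.Cl[C:9]#[CH:1]>>C[N:2]1[CH2:4][CH:1]=[C:9](Cl)[C@@H:7]1C` and `C/[N+:2]([CH2-:4])=[CH:7]/C.C1CC1[C:9]#[CH:1]>>C[N:2]1[CH2:4][CH:1]=[C:9](C2CC2)[C@@H:7]1C`. The two reactions shown share their class: either one, taken from left to right as drawn, is a 1,3-dipolar cycloaddition of an azomethine ylide to an alkyne.

Shared by both: the azomethine ylide `[CH2-:4]/[N+:2](C)=[CH:7]\C` on the left-hand side, where N2 carries a methyl group and the formal plus charge, C4 is a methylene end with the formal minus charge, joined to N2, and C7, bearing a methyl group, is double-bonded to N2. Its partner on the left-hand side is a terminal alkyne, with C9 triple-bonded to C1 and a hydrogen on C1. In the chloro member that alkyne is `[CH:1]#[C:9]Cl`; in the cyclopropyl member it is `[CH:1]#[C:9]C1CC1`. The right-hand side of each is a single molecule with a five-membered ring of N2, C4, C1, C9 and C7: `C[C@H:7]1[C:9](Cl)=[CH:1][CH2:4][N:2]1C` for the chloro member, `C[C@H:7]1[C:9](C2CC2)=[CH:1][CH2:4][N:2]1C` for the cyclopropyl member. It has two bonds that the left-hand side lacks, C7-C9 and C4-C1. No bond is lost outright. C7-N2 drops to a single bond, C9-C1 is a double bond on the right-hand side, and the formal charges on N2 and C4 are gone. The one changed group is a chlorine atom in the chloro member and a cyclopropyl ring in the cyclopropyl member. On each side it is bonded to C9, an atom whose bonds change.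

Both reaction energies are defined alike: the difference between the separate, relaxed molecules of the two sides, with the left-hand side subtracted; the four numbers rest on the structures optimised in the gas phase; reaction energies are ranked with their signs, the more negative being the lower, and not ranked at 1.0 kcal/mol or less apart; the reaction energies compared are electronic ones, from the single level B3LYP-D3(BJ)/def2-SVP.

The reaction energies in the gas phase are -92.1 kcal/mol (the chloro member) and -83.2 kcal/mol (the cyclopropyl member): the chloro member is lower in reaction energy by 8.9 kcal/mol.

The chloro member has a reaction energy of -89.7 kcal/mol in a conductor-like polarizable continuum model of acetonitrile, the cyclopropyl member one of -79.6 kcal/mol; the chloro member's reaction energy is the lower of the two, by 10.1 kcal/mol.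

On paper, the cyclopropyl member's reaction forwards and the chloro member's backwards add up to an exchange, whose energy is the cyclopropyl member's reaction energy less the chloro member's.

From the gas phase to the conductor-like model of acetonitrile, +2.4 kcal/mol is the shift of the chloro member's reaction energy and +3.6 kcal/mol that of the cyclopropyl member's; with its sign, the difference is +8.9 kcal/mol before and +10.1 kcal/mol after the change, 1.2 kcal/mol apart.

Within the class (545 counted pairs from 374 reactions), by size, reaction energies shift by 4.2 kcal/mol in the median and differences change by 0.8 kcal/mol; eight in ten differences change by no more than 1.5 kcal/mol; a lower member can be named in the gas phase in 468 pairs: in the conductor-like model of acetonitrile the same member is lower in 444, the other in none, and the call is too close in 24; this pair was itself counted.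

For one more pair from the class, estimate the difference in the conductor-like model of acetonitrile by the one in the gas phase; eight times out of ten the two lie within 1.5 kcal/mol; the lower member stays the lower in 444 of 468 pairs that can be ranked; one reaction energy alone shifts by 4.2 kcal/mol in the median, at least double the 0.8 kcal/mol of a difference; what is measured is the change of medium, not the error of the continuum model.

This pair: a change of 1.2 kcal/mol in the difference, within the 1.5 kcal/mol that covers eight pairs in ten; the ranking is the same both times: the chloro member lies lower in the gas phase and in the conductor-like model of acetonitrile.

How often such an estimate holds was counted on some computed cases of the class; for further cases it may hold less often.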